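Let us put the two structures side by side on the board, `C[C@H:7]([OH:4])[C@@:1](C)(O)[C:2]#N` on the left and `C[C@@H:7]([C:2]#N)[C:1](C)(O)[OH:4]` on the right, and begin where the forecaster began. The forecaster pictured a swap of two groups across the single bond that joins C1 and C7. It reasoned that both migrating groups would bridge that bond in one motion. It thought that nothing in a molecule standing alone could steady separated charges, so that the whole reorganisation would have to be paid for at once.

From the drawing we can all read what has to happen. The cyano carbon C2 sits on C1, and the hydroxyl oxygen O4 sits on C7. C1-C2 breaks and C7-O4 breaks. C7-C2 forms and C1-O4 forms. C1, C7, C2 and O4 are the reacting atoms, and they make a ring of four atoms at the saddle point.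

How did the forecaster go on from there? The forecaster judged that the neighbouring hydroxyl and methyl groups could support some positive character on carbon, and it thought that the cyano group would be a fair bridging migrant. It expected a costly passage all the same, with the old bonds partly broken while the new ones would be only partly made. The forecaster reasoned that the kinds of bond are conserved from one side to the other, so that the driving force should be small. It concluded that the saddle point should sit in the middle of the path. For the geometry it expected both new bonds to be stretched beyond ordinary single bonds, and it guessed that the carbon-carbon contact would be the longer of the two.

Now we turn to the optimised structures, and we take the geometry first. We start from a C1-C2 distance of 1.48 Å at the reactant end of the path and a C7-O4 distance of 1.41 Å. At the saddle point the cyano carbon stands over C7 with a C7-C2 distance of 2.42 Å at the transition state, on its way to a C7-C2 distance of 1.47 Å at the product end of the path. The blind forecast of 2.05 Å for C7-C2 at the transition state was 0.37 Å too short. The oxygen approaches C1 and shows a C1-O4 distance of 1.81 Å. On this oxygen contact, the forecast of 1.95 Å for C1-O4 was 0.14 Å too long, which counts as a hit. The two old bonds appear there with a C1-C2 distance of 2.60 Å and a C7-O4 distance of 1.71 Å.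

How far has each bond come? A word on bookkeeping: charges are IAO charges and bond orders are Wiberg bond orders in the IAO basis, at B3LYP-D3(BJ)/def2-SVP. For the cyano group leaving C1, C1-C2 has made 96% of its change in bond order at the transition state, while on the other carbon C7-C2 has made 18% of its change in bond order. For the oxygen, C1-O4 has made 44% of its change in bond order, and C7-O4 has made 43% of its change in bond order. As to sequence, along the path C1-C2 changes before C7-C2. The cyano carbon goes from C2 with a charge of 0.10 e at the reactant end of the path to C2 with a charge of -0.36 e at the transition state. Its old partner goes from C1 with a charge of 0.19 e at the reactant end of the path to C1 with a charge of 0.45 e at the transition state. We also note that on average the four forming and breaking bonds stand at 50% of their change in bond order, and the calculation assigns a synchronicity of 0.70 at the transition state. Concerning the place of the saddle point on the path, the blind forecast that the transition state would be central holds: the transition state is central.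

That leaves the energies. Our convention on the board is this: unless something else is named, an energy here is an electronic energy at ωB97M-V/def2-TZVP on geometries from B3LYP-D3(BJ)/def2-SVP in the gas phase, and a barrier is counted from the minimum at the reactant end of the path. Between the two ends we find a reaction energy of -8.9 kcal/mol in electronic energy between the minima at the two ends of the path at ωB97M-V/def2-TZVP//B3LYP-D3(BJ)/def2-SVP in the gas phase. For the climb itself, on the geometries optimised at B3LYP-D3(BJ)/def2-SVP, the saddle point's and those of the minima on both sides, the barrier in electronic energy above the minimum at the reactant end of the path in the gas phase comes to 84.2 kcal/mol at B3LYP-D3(BJ)/def2-SVP, 85.2 kcal/mol at M06-2X/def2-TZVP and 81.4 kcal/mol at ωB97M-V/def2-TZVP. The blind forecast of 55.0 kcal/mol for the barrier in electronic energy above the minimum at the reactant end of the path at ωB97M-V/def2-TZVP//B3LYP-D3(BJ)/def2-SVP in the gas phase was 26.4 kcal/mol too low.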